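`C[C@:5]1(c2ccc(F)cc2)[CH:1]=[CH:6][O:8]1>>C/[C:5](c1ccc(F)cc1)=[CH:1]/[CH:6]=[O:8]`

`C[C@@:5]1(c2c(F)c(F)c(F)c(F)c2F)[CH:1]=[CH:6][O:8]1>>C/[C:5](c1c(F)c(F)c(F)c(F)c1F)=[CH:1]/[CH:6]=[O:8]`

The two reactions drawn here belong to one class: read from left to right, each is a four-electron ring opening of a 2H-oxete.

What stays the same in both reactions is the ring and everything that happens to it. Each reactant is a four-membered ring of three carbons and one oxygen, with one carbon-carbon double bond inside the ring. Read round that ring, the atoms run C5, C1, C6, O8: C5 is bonded to C1, C1 is double-bonded to C6, C6 is bonded to O8, and O8 is bonded to C5. C5 is the saturated ring carbon, and it also carries a methyl group and an aryl group. In the reaction as drawn, O8-C5 breaks, and the ring opens to a chain. No new bond forms between atoms that were apart. C1-C5 rises to a double bond, O8-C6 rises to a double bond, and C6-C1 drops to a single bond. Each product is an open-chain unsaturated aldehyde, with O8 as the carbonyl oxygen on C6, and C5 keeps its methyl and aryl groups. The one group that differs is that aryl group, and it sits directly on C5, an atom of the bond that breaks. In the 4-fluorophenyl member it is a phenyl ring with one fluorine, on the ring carbon opposite the carbon bonded to C5. In the pentafluorophenyl member each of the five remaining carbons of the phenyl ring carries a fluorine.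

A gap is called only where it is larger than 1.0 kcal/mol; both media are asked on one set of geometries, optimised in the gas phase; both members' barriers are counted from the reactant at its lowest located minimum; every barrier below is an electronic energy at B3LYP-D3(BJ)/def2-SVP.

In the gas phase, the 4-fluorophenyl member has a barrier of 21.0 kcal/mol and the pentafluorophenyl member one of 23.9 kcal/mol: the 4-fluorophenyl member has the lower one, by 2.9 kcal/mol.

The barriers in a conductor-like polarizable continuum model of toluene are 19.7 kcal/mol for the 4-fluorophenyl member and 23.1 kcal/mol for the pentafluorophenyl member; between the two lies a gap of 3.4 kcal/mol, the 4-fluorophenyl member being the lower.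

The barriers move by -1.3 kcal/mol for the 4-fluorophenyl member and by -0.8 kcal/mol for the pentafluorophenyl member between the gas phase and the conductor-like model of toluene; with its sign, as the pentafluorophenyl member's barrier less the 4-fluorophenyl member's, the gap reads +2.9 kcal/mol and then +3.4 kcal/mol: a move of 0.5 kcal/mol.

For the 368 pairs counted in this class, which 264 reactions make up, the median size of a barrier's move is 1.0 kcal/mol, that of a gap's move 0.2 kcal/mol; 0.5 kcal/mol or less holds for eight of ten gaps; 296 of the pairs have a gap that is called in the gas phase: in the conductor-like model of toluene the order is kept in 289 of these, turned round in none and too close to call in 7; this pair is among those counted.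

When a further pair of the class is taken up, take the gap in the gas phase as the estimate of the gap in the conductor-like model of toluene, usually to within 0.5 kcal/mol; against a gap's 0.2 kcal/mol, a barrier's own median move is 1.0 kcal/mol: twice as much or more; what is counted is how the change of medium carries through a pair, not the error of the continuum model.

For this pair the gap's move is 0.5 kcal/mol: within the 0.5 kcal/mol of eight in ten; the pair's order holds: the 4-fluorophenyl member has the lower barrier in the gas phase and in the conductor-like model of toluene.

How often such an estimate holds was counted on some computed cases of the class; for further cases it may hold less often.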